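The bonds to be made and broken are read from the reaction `CCC[C:7]1=[C:4](C(=O)OC)[C:1](=[O:5])[C:9](=[O:8])[N:3]1C>>CCC/[C:7]([C:4](C(=O)OC)=[C:1]=[O:5])=[N:3]\C.[C-:9]#[O+:8]`. The step drawn here, read from left to right, is a loss of carbon monoxide from a pyrrole-2,3-dione to an imidoylketene. The reactant is a ring of five atoms, N3, C7, C4, C1 and C9. N3 carries a methyl group and is joined to C7 and C9. C7 carries a propyl chain and stands in a double bond to C4, and C4 carries a methyl ester group. C1 and C9 are neighbouring carbonyl carbons, with O5 on C1 and O8 on C9; C1 is bonded to C4, and C9 is bonded to N3. Two bonds break, N3-C9 and C9-C1, and C9 is an end of both. C9 leaves with O8 as carbon monoxide, drawn with a triple C9-O8 bond, a formal negative charge on C9 and a formal positive charge on O8. Between atoms that are apart in the reactant, no bond forms. The new bonds of the open-chain product arise among the atoms of the old ring: N3-C7 rises to a double bond, C4-C7 drops to a single bond, and C1-C4 rises to a double bond. N3 now bears the methyl group and C7, with C7 bonded to N3, C4 and the propyl chain. C4 bears the ester group, C7 and C1, and C1 bears O5 and C4, each through a double bond, as the ketene unit. B3LYP-D3(BJ)/def2-SVP, gas phase, for energies, geometries and harmonic frequencies alike; in this class one molecule passes through the saddle point, and both barriers count from the reactant at its lowest located minimum. Vibrations keep half a quantum each even at absolute zero: the zero-point energy; its change on the way to the saddle point goes into the barrier. This step has an electronic barrier of 48.4 kcal/mol; with zero-point energy it stands at 44.9 kcal/mol: a correction of -3.5 kcal/mol. The class is counted over 220 steps: their median correction is -3.5 kcal/mol, and four in five of them fall between -3.7 kcal/mol and -3.2 kcal/mol; the step told here lies inside that range. The rule to carry over: electronic barrier less 3.5 kcal/mol gives the barrier with zero-point energy, within 0.3 kcal/mol for at least four in five counted steps. 48.4 kcal/mol less 3.5 kcal/mol leaves 44.9 kcal/mol; computed: 44.9 kcal/mol; the gap, 0.0 kcal/mol, lies inside the margin.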